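`C/[CH:2]=[C:8](/N)[C:3](=O)[O:7]O`

Notes to self on this step. The ring in which the bonds change is C2, C8, C3 and O7: at the saddle point the reacting atoms form a ring of four atoms. The whole step is `C/[CH:2]=[C:8](/N)[C:3](=O)[O:7]O>>C[CH:2]([O:7]O)[C:8](N)=[C:3]=O`.

Reading the reactant `C/[CH:2]=[C:8](/N)[C:3](=O)[O:7]O` as drawn: C3 is the carbonyl carbon of the peroxy acid group and carries O7, which in turn carries the hydroxyl oxygen. C8 bears the amino group and is double-bonded to C2, the carbon with the methyl group. In the product `C[CH:2]([O:7]O)[C:8](N)=[C:3]=O` the hydroperoxy group sits on C2, and C3 is left as the middle carbon of a cumulated unit with its oxygen.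

The bookkeeping goes like this. C2-O7 forms. C3-O7 breaks. C8-C2 drops to a single bond. C3-C8 rises to a double bond. In effect the hydroperoxy group walks from C3 across to C2, and the double bond shifts over by one position.

All stationary points, meaning the saddle point and the minima on both sides of it, were optimised at B3LYP-D3(BJ)/def2-SVP in the gas phase. Every other level is a single point on those geometries.

Open questions for these notes. How high is the climb to the four-atom ring? How much does the number move when the level changes? Does the reaction energy move as well?

Convention before any energy: barriers are counted from the minimum at the reactant end of the path; unless something else is named they are given in electronic energy, in the gas phase, at B3LYP-D3(BJ)/def2-SVP.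

Starting with the geometry's own level, the calculation finds a 60.1 kcal/mol barrier in electronic energy above the minimum at the reactant end of the path at B3LYP-D3(BJ)/def2-SVP in the gas phase. The two ends of the path are separated by a 22.1 kcal/mol reaction energy in electronic energy between the minima at the two ends of the path at B3LYP-D3(BJ)/def2-SVP in the gas phase.

Next, the level whose name differs only by the missing dispersion term. Here the step has a 59.9 kcal/mol barrier in electronic energy above the minimum at the reactant end of the path at B3LYP/def2-SVP//B3LYP-D3(BJ)/def2-SVP in the gas phase. As for the shift, in electronic energy in the gas phase, the change from B3LYP-D3(BJ)/def2-SVP to B3LYP/def2-SVP//B3LYP-D3(BJ)/def2-SVP moves the barrier, counted from the minimum at the reactant end of the path, by 0.1 kcal/mol, which counts as about the same. Alongside it stands a 21.8 kcal/mol reaction energy in electronic energy between the minima at the two ends of the path at B3LYP/def2-SVP//B3LYP-D3(BJ)/def2-SVP in the gas phase.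

Then the third level, where both parts of the name are different. The single points come out as a 64.9 kcal/mol barrier in electronic energy above the minimum at the reactant end of the path at M06-2X/def2-TZVP//B3LYP-D3(BJ)/def2-SVP in the gas phase. For product against reactant I note a 19.6 kcal/mol reaction energy in electronic energy between the minima at the two ends of the path at M06-2X/def2-TZVP//B3LYP-D3(BJ)/def2-SVP in the gas phase. Against the geometry's own level, in electronic energy in the gas phase, the change from B3LYP-D3(BJ)/def2-SVP to M06-2X/def2-TZVP//B3LYP-D3(BJ)/def2-SVP raises the barrier, counted from the minimum at the reactant end of the path, by 4.8 kcal/mol.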